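Question: for the reaction `C[N:8]=[N+:7]=[N-:6].NC(=O)[CH:5]=[CH2:4]>>C[N:8]1[N:7]=[N:6][CH2:4][C@@H:5]1C(N)=O`, which bonds change in the ring of reacting atoms, and how high is the barrier at the saddle point?

The ring of atoms in which the bonds change has five atoms at the saddle point: N8, N7 and N6 of the azide, then C4 and C5 of the alkene. The azide is `C[N:8]=[N+:7]=[N-:6]`, a chain of three nitrogen atoms. The methyl group stands on N8, the formal positive charge on the central N7, and the formal negative charge on the terminal N6. The alkene is `NC(=O)[CH:5]=[CH2:4]`. Its amide group stands on C5, and C4 is the unsubstituted methylene end. The two ends of the nitrogen chain are the atoms that bind to carbon: N8 binds to C5, and N6 binds to C4. The nitrogen with the methyl group therefore ends on the carbon with the amide group, and the terminal nitrogen ends on the methylene end. Two bonds form, N8-C5 and N6-C4. No atom leaves either partner, and every atom of the two stands in the product `C[N:8]1[N:7]=[N:6][CH2:4][C@@H:5]1C(N)=O`. That product as drawn is a five-membered ring of three nitrogen atoms and two carbon atoms, and it bears no formal charge. The methyl group stays on N8 and the amide group stays on C5, which is drawn as a stereocentre with one hydrogen. C4 is now a methylene group within the ring. N7-N6 is drawn as a double bond on both sides of the arrow. What remains to settle is the height of the barrier at this saddle point.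

Each number in a solvent rests on single points at the gas-phase geometries, in electronic energy at B3LYP-D3(BJ)/def2-SVP, and is set against the gas phase; the barrier is counted from the complex of the two partners; up to 0.5 kcal/mol counts as about the same. The calculation gives a barrier of 17.6 kcal/mol in the gas phase. The conductor-like model lowers the barrier by 0.5 kcal/mol in acetonitrile and lowers it by 0.2 kcal/mol in toluene: both count as about the same as in the gas phase. SMD lowers the barrier by 1.1 kcal/mol in acetonitrile and lowers it by 1.0 kcal/mol in toluene. For toluene SMD leaves the barrier 0.8 kcal/mol below the conductor-like model's, the larger of the two gaps between the models. The charges are IAO charges. The labelled atoms are N8, the azide nitrogen with the methyl group, the central nitrogen N7, the terminal nitrogen N6, the alkene carbon C5 with the amide group and the methylene carbon C4; at them N8-C5 and N6-C4 form, while N8-N7 and C5-C4 each drop to a single bond. Signs aside, the labelled atoms bear 0.27 e less charge at the transition state than at the reactant end of the path. Take 100 steps computed alike whose labelled atoms bear over 0.10 e less charge, signs aside, at the transition state: acetonitrile in the conductor-like model lowers the barrier in 31 of them, leaves it about the same in 36 and raises it in 33; this step is among the 36 with about the same barrier; in SMD acetonitrile lowers this step's barrier.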